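Let us put the step on the board and read the groups around the reacting atoms: `C/[CH:1]=[CH:5]/[CH:2]=[CH:8]/COC[CH:7]=[CH2:3]>>C[C@H:1]1[CH2:3][C@@H:7]2COC[C@H:8]2[CH:2]=[CH:5]1`. C1 carries a methyl group, and C3 is a bare methylene end. C8 carries a methylene, and from there the chain runs through an oxygen and a second methylene to C7. Three atoms therefore link C8 and C7, and C5 and C2 carry hydrogen alone. Comparing the two sides, we see two bonds form, C8-C7 and C1-C3. C8-C2, C5-C1 and C7-C3 each drop to a single bond, and C2-C5 rises to a double bond. The product has a six-membered carbon ring fused to a five-membered ring that holds the oxygen, and the methyl group stays on the carbon ring.

The step drawn here, read from left to right, is an intramolecular Diels-Alder reaction.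

The saddle point and the minima on both sides were optimised at B3LYP-D3(BJ)/def2-SVP, and the saddle point has a trans ring fusion. Every other level we use is a single point on those structures. So we have two open questions. How high is this barrier at each level, and how far apart do the levels put it? What happens to the reaction energy from one level to the next?

For the energies, here the level is B3LYP-D3(BJ)/def2-SVP in the gas phase, energies are told in electronic energy and a barrier is measured from the reactant at its lowest located minimum, save where something else is named.

We begin with the shifts, and with the level that differs in its basis set alone: in electronic energy in the gas phase, the change from B3LYP-D3(BJ)/def2-SVP to B3LYP-D3(BJ)/6-31G(d)//B3LYP-D3(BJ)/def2-SVP moves the barrier, counted from the reactant at its lowest located minimum, by 0.2 kcal/mol: the two values count as about the same. Next comes the level that differs in both functional and basis set: in electronic energy in the gas phase, the change from B3LYP-D3(BJ)/def2-SVP to ωB97M-V/def2-TZVP//B3LYP-D3(BJ)/def2-SVP raises the barrier, counted from the reactant at its lowest located minimum, by 4.1 kcal/mol.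

Now for the barriers themselves, in that same order: keeping the structures of the saddle point and of the minima on both sides as B3LYP-D3(BJ)/def2-SVP gave them, the barrier in electronic energy above the reactant at its lowest located minimum in the gas phase is 23.2 kcal/mol at B3LYP-D3(BJ)/def2-SVP, 23.0 kcal/mol at B3LYP-D3(BJ)/6-31G(d) and 27.3 kcal/mol at ωB97M-V/def2-TZVP.

That leaves the energy between the two ends of the step. At the level of the geometry, the calculation has a reaction energy of -30.3 kcal/mol between the reactant and the product, each at its lowest located minimum, in electronic energy at B3LYP-D3(BJ)/def2-SVP in the gas phase. The single point with the other basis set gives a reaction energy of -30.5 kcal/mol between the reactant and the product, each at its lowest located minimum, in electronic energy at B3LYP-D3(BJ)/6-31G(d)//B3LYP-D3(BJ)/def2-SVP in the gas phase. The remaining single point gives a reaction energy of -34.4 kcal/mol between the reactant and the product, each at its lowest located minimum, in electronic energy at ωB97M-V/def2-TZVP//B3LYP-D3(BJ)/def2-SVP in the gas phase.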